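`C[C:4]#[C:6]C.c1coc(O[BH:8]Oc2ccco2)c1`

Let us start at the board with what is drawn. C4 and C6 are the two ends of a triple bond, and each carries one methyl group. B8 carries H8 and two oxygen atoms, and each oxygen links boron to a furan ring. We write the step out in full: `C[C:4]#[C:6]C.c1coc(O[BH:8]Oc2ccco2)c1>>C/[C:4](=[CH:6]\C)[B:8](Oc1ccco1)Oc1ccco1`. As drawn, from left to right, this step is a hydroboration of an alkyne by a free monomeric borane, boron and hydrogen adding to one side over four centres. Reading across the arrow, C4-B8 forms, C6-H8 forms and B8-H8 breaks, while the triple bond C4-C6 is drawn double on the right.

How high is the saddle point between these two ends? And when we say high, which kind of energy do we mean, and counted from where? We fix our convention before writing any number: barriers are counted from the separated molecules; unless something else is named they are given in electronic energy, in the gas phase, at ωB97M-V/def2-TZVP//B3LYP-D3(BJ)/def2-SVP. For this saddle point the calculation has a barrier in electronic energy above the separated molecules at ωB97M-V/def2-TZVP//B3LYP-D3(BJ)/def2-SVP in the gas phase that comes to 19.1 kcal/mol.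

Now we walk along the kinds of energy. With the zero-point term included, the board carries a barrier in electronic energy with zero-point energy above the separated molecules at ωB97M-V/def2-TZVP//B3LYP-D3(BJ)/def2-SVP in the gas phase that comes to 19.4 kcal/mol. For the enthalpy we write a barrier in enthalpy above the separated molecules at ωB97M-V/def2-TZVP//B3LYP-D3(BJ)/def2-SVP in the gas phase that comes to 18.9 kcal/mol. The free energy enters as a barrier in free energy (harmonic, 1 atm) above the separated molecules at ωB97M-V/def2-TZVP//B3LYP-D3(BJ)/def2-SVP in the gas phase that comes to 30.6 kcal/mol. Giving the low modes their own treatment, we have a barrier in free energy (low modes after Grimme, 1 atm) above the separated molecules at ωB97M-V/def2-TZVP//B3LYP-D3(BJ)/def2-SVP in the gas phase that comes to 31.5 kcal/mol. A standard state is the reference concentration of each dissolved species to which a free energy refers. On that footing we write a barrier in free energy (harmonic, 1 M) above the separated molecules at ωB97M-V/def2-TZVP//B3LYP-D3(BJ)/def2-SVP in the gas phase that comes to 28.7 kcal/mol. Our final free energy is a barrier in free energy (low modes after Grimme, 1 M) above the separated molecules at ωB97M-V/def2-TZVP//B3LYP-D3(BJ)/def2-SVP in the gas phase that comes to 29.6 kcal/mol.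

All of these begin at the separated molecules. The path itself begins at a complex of the two partners, and that minimum is a starting point of its own. From that complex we count a barrier in electronic energy above the complex of the two partners at ωB97M-V/def2-TZVP//B3LYP-D3(BJ)/def2-SVP in the gas phase that comes to 25.5 kcal/mol. And the two zeros themselves, how far apart do they lie? Counted from the complex of the two partners the barrier in electronic energy at B3LYP-D3(BJ)/def2-SVP in the gas phase is 8.0 kcal/mol higher than counted from the separated molecules. The depth of the complex is no sharp number here: in a double-zeta basis close partners borrow each other's basis functions, and that lowers both the complex and the transition state by a few kcal/mol against the separated molecules.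

Where does the step lead, then? It ends at `C/C=C(\C)B(Oc1ccco1)Oc1ccco1`. We note a reaction energy in electronic energy between the minima at the two ends of the path at B3LYP-D3(BJ)/def2-SVP in the gas phase that comes to -37.2 kcal/mol. We close on a reaction energy in electronic energy between the minima at the two ends of the path at ωB97M-V/def2-TZVP//B3LYP-D3(BJ)/def2-SVP in the gas phase that comes to -36.5 kcal/mol.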